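`C[NH:5][NH:6][CH2:7][CH2:9]O`

C9-H5 forms. C9-C7 breaks. N5-H5 breaks. That is my list, and I hold on to it while I look at `C[NH:5][NH:6][CH2:7][CH2:9]O`.

I read the chain. N5 carries a methyl group and H5. N5 is bonded to N6. N6 is bonded to the methylene carbon C7. C7 is bonded to C9, and C9 carries the hydroxyl group. The hydrogen has to travel from one end of this stretch to the other.

I count the atoms involved: H5, N5, N6, C7, C9. At the saddle point the reacting atoms form a ring of five atoms. I commit to that.

What comes out? C9 leaves with its hydroxyl group and takes H5 along, which gives `CO`. The rest is `C/[N:5]=[NH+:6]\[CH2-:7]`. As drawn, it has a positive formal charge on N6 and a negative one on C7. The bond N6-N5 rises to a double bond in the drawing. Two molecules from one, then.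

The whole step, written out once, is `C[NH:5][NH:6][CH2:7][CH2:9]O>>C/[N:5]=[NH+:6]\[CH2-:7].O[CH3:9]`.

Now the questions. How high is the saddle point above the reactant minimum? Where does the product side lie? And how does each number differ when other levels are applied to the same optimised structures?

I need a convention for the energies: barriers are counted from the minimum at the reactant end of the path; unless something else is named they are given in electronic energy, in the gas phase, at B3LYP-D3(BJ)/def2-SVP.

I start with the level of the geometries. The climb comes out as a 72.4 kcal/mol barrier in electronic energy above the minimum at the reactant end of the path at B3LYP-D3(BJ)/def2-SVP in the gas phase. For the product side the calculation finds a 15.0 kcal/mol reaction energy in electronic energy between the minima at the two ends of the path at B3LYP-D3(BJ)/def2-SVP in the gas phase.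

Next I take the level whose name stands closest. A single point there yields a 73.3 kcal/mol barrier in electronic energy above the minimum at the reactant end of the path at B3LYP/def2-SVP//B3LYP-D3(BJ)/def2-SVP in the gas phase. Set against my starting value, going from B3LYP-D3(BJ)/def2-SVP to B3LYP/def2-SVP//B3LYP-D3(BJ)/def2-SVP, in electronic energy in the gas phase, moves the barrier, counted from the minimum at the reactant end of the path, by 0.9 kcal/mol, which counts as about the same. The two ends of the path are separated by a 13.7 kcal/mol reaction energy in electronic energy between the minima at the two ends of the path at B3LYP/def2-SVP//B3LYP-D3(BJ)/def2-SVP in the gas phase.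

On to the next name. The same structures now carry a 78.2 kcal/mol barrier in electronic energy above the minimum at the reactant end of the path at M06-2X/def2-TZVP//B3LYP-D3(BJ)/def2-SVP in the gas phase. As for the shift, going from B3LYP-D3(BJ)/def2-SVP to M06-2X/def2-TZVP//B3LYP-D3(BJ)/def2-SVP, in electronic energy in the gas phase, raises the barrier, counted from the minimum at the reactant end of the path, by 5.9 kcal/mol. The product side has a 22.6 kcal/mol reaction energy in electronic energy between the minima at the two ends of the path at M06-2X/def2-TZVP//B3LYP-D3(BJ)/def2-SVP in the gas phase.

One name is left. With it I get a 78.6 kcal/mol barrier in electronic energy above the minimum at the reactant end of the path at ωB97M-V/def2-TZVP//B3LYP-D3(BJ)/def2-SVP in the gas phase. The product side stands at a 23.4 kcal/mol reaction energy in electronic energy between the minima at the two ends of the path at ωB97M-V/def2-TZVP//B3LYP-D3(BJ)/def2-SVP in the gas phase. And for the shift, going from B3LYP-D3(BJ)/def2-SVP to ωB97M-V/def2-TZVP//B3LYP-D3(BJ)/def2-SVP, in electronic energy in the gas phase, raises the barrier, counted from the minimum at the reactant end of the path, by 6.3 kcal/mol.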